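Student: How high is the barrier of this ring closure, and from where is it counted?

Tutor: Start with what is drawn. The diene `Br[C:4]([CH:2]=[CH2:3])=[CH2:1]` carries a bromine on C4, next to its methylene end C1; its other end, C3, is an unsubstituted methylene group. In the partner `O=C[C:5](Br)=[CH2:7]`, C5 bears both a bromine and the formyl group, and C7 is a plain methylene end. The bonds C3-C5 and C1-C7 form, so a six-membered ring closes in `O=C[C@:5]1(Br)[CH2:3][CH:2]=[C:4](Br)[CH2:1][CH2:7]1`, and C5 ends up with four non-hydrogen neighbours.

The forecaster reasoned that the formyl group on C5 should draw electron density out of the alkene and ease the addition. It expected the bromine and the formyl group on C5 to make that end harder to bond to, so the barrier should lie somewhat above that of a plain diene with a simple enal. For the reaction energy the forecaster reasoned that turning two pi bonds into two sigma bonds should release much energy, and it expected some of this to be taken back by the lost conjugation of the enal and by the fully substituted C5.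

Now a convention: barriers are counted from the separated molecules; unless something else is named they are given in electronic energy, in the gas phase, at ωB97M-V/def2-TZVP//B3LYP-D3(BJ)/def2-SVP. In that convention the saddle point, endo with the diene s-cis, stands for a 15.5 kcal/mol barrier in electronic energy above the separated molecules at ωB97M-V/def2-TZVP//B3LYP-D3(BJ)/def2-SVP in the gas phase. The blind forecast of 19.0 kcal/mol for the barrier in electronic energy above the separated molecules at ωB97M-V/def2-TZVP//B3LYP-D3(BJ)/def2-SVP in the gas phase was 3.5 kcal/mol too high. On the product side, the calculation finds a reaction energy in electronic energy between the separate, relaxed molecules of the two sides at ωB97M-V/def2-TZVP//B3LYP-D3(BJ)/def2-SVP in the gas phase that comes to -50.2 kcal/mol. About this quantity, the blind forecast of -36.0 kcal/mol for the reaction energy in electronic energy between the separate, relaxed molecules of the two sides at ωB97M-V/def2-TZVP//B3LYP-D3(BJ)/def2-SVP in the gas phase was 14.2 kcal/mol too high.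

The same saddle point carries other numbers too. Next in line is the vibrational ground level: going from electronic energy to electronic energy with zero-point energy at B3LYP-D3(BJ)/def2-SVP in the gas phase raises the barrier, counted from the separated molecules, by 1.6 kcal/mol. The enthalpy of activation is the difference in heat content between the saddle point and the chosen starting point, thermal terms included. Here going from electronic energy to enthalpy at B3LYP-D3(BJ)/def2-SVP in the gas phase raises the barrier, counted from the separated molecules, by 1.1 kcal/mol. With free energy the answer becomes a 29.9 kcal/mol barrier in free energy (harmonic, 1 atm) above the separated molecules at ωB97M-V/def2-TZVP//B3LYP-D3(BJ)/def2-SVP in the gas phase. Treating the soft vibrations differently, one obtains a 30.8 kcal/mol barrier in free energy (low modes after Grimme, 1 atm) above the separated molecules at ωB97M-V/def2-TZVP//B3LYP-D3(BJ)/def2-SVP in the gas phase. Changing the standard state as well leaves a 28.9 kcal/mol barrier in free energy (low modes after Grimme, 1 M) above the separated molecules at ωB97M-V/def2-TZVP//B3LYP-D3(BJ)/def2-SVP in the gas phase.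

Finally, the starting point. The two partners can form a complex, and counting from it yields a 17.5 kcal/mol barrier in electronic energy above the complex of the two partners at ωB97M-V/def2-TZVP//B3LYP-D3(BJ)/def2-SVP in the gas phase. At the level of the geometries, counted from the complex of the two partners the barrier in electronic energy at B3LYP-D3(BJ)/def2-SVP in the gas phase is 3.9 kcal/mol higher than counted from the separated molecules. One caution: in a basis of this size each partner borrows the other's basis functions once the two are close, which lowers the complex and the transition state by a few kcal/mol against the separated molecules (basis-set superposition).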